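`CC(C)(C)[CH:5]=[C:3]=O.CC(C)[CH:2]=[O:1]`

Note to self: read the substituents before anything else. C5 of the ketene `CC(C)(C)[CH:5]=[C:3]=O` carries a tert-butyl group and one hydrogen, and its neighbour C3 has nothing on it but the ketene oxygen. C2 of the aldehyde `CC(C)[CH:2]=[O:1]` carries an isopropyl group and one hydrogen, with O1 double-bonded to it. So the two carbons that get joined each hold a branched alkyl group.

The full map of the change is `CC(C)(C)[CH:5]=[C:3]=O.CC(C)[CH:2]=[O:1]>>CC(C)[C@@H:2]1[C@H:5](C(C)(C)C)[C:3](=O)[O:1]1`. C5-C2 forms and C3-O1 forms. C5-C3 drops to a single bond, and C2-O1 drops to a single bond. Walking round the product from O1 gives C2, C5, C3 and back to O1. The lactone ring has four members. C3 ends up bonded to C5, O1 and the carbonyl oxygen, and C2 ends up bonded to O1, C5, the isopropyl group and a hydrogen. C5 and C2 are both stereocentres in the product, each with four different neighbours.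

Now the fork. Both paths make the same bonds from the same two molecules. They go by the names of their products, the cis lactone `CC(C)[C@H:2]1[O:1][C:3](=O)[C@H:5]1C(C)(C)C` and the trans lactone `CC(C)[C@@H:2]1[O:1][C:3](=O)[C@H:5]1C(C)(C)C`. As drawn, the two products differ in the configuration at C2 alone.

The forecaster reasoned that the cis lactone path would put the tert-butyl and isopropyl groups on the same face of the forming ring. It thought that the two groups would sit roughly eclipsed across the short forming bond. The trans lactone path should let each group point away from the other. A ring this small was thought to have no way out of that pressure on the cis side. The forecaster expected that the trans lactone path would have the lower barrier.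

Barriers are counted from the separated molecules; unless something else is named they are given in electronic energy, in the gas phase, at ωB97M-V/def2-TZVP//B3LYP-D3(BJ)/def2-SVP. The blind forecast that the trans lactone path would have the lower barrier does not hold: the barrier in electronic energy above the separated molecules at ωB97M-V/def2-TZVP//B3LYP-D3(BJ)/def2-SVP in the gas phase on the cis lactone path, 23.1 kcal/mol, and that on the trans lactone path, 22.3 kcal/mol, are about the same.

Spacing of the two barriers next: the barrier in electronic energy above the separated molecules at ωB97M-V/def2-TZVP//B3LYP-D3(BJ)/def2-SVP in the gas phase of the trans lactone path and that of the cis lactone path lie 0.8 kcal/mol apart, which counts as about the same. The trans lactone path and the cis lactone path lie too close to name a winner.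

What do the two transition states look like, then? They have to be read by their bonds and charges. Bond orders are Wiberg bond orders in the IAO basis and charges are IAO charges, at B3LYP-D3(BJ)/def2-SVP. The transition state is early in both paths. Set side by side, the two paths are about the same in the share of its change in bond order that C5-C2 has made, the share of its change in bond order that C3-O1 has made, the charge on C5, the charge on C3 and the charge on C2, all at the transition state.

What is left to look at is O1, the aldehyde oxygen. The charge on O1 at the transition state of the cis lactone path, -0.41 e, is more negative than that at the transition state of the trans lactone path, -0.38 e.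

Now the far end of both paths, the relaxed lactones. The reaction energy in electronic energy between the separate, relaxed molecules of the two sides at ωB97M-V/def2-TZVP//B3LYP-D3(BJ)/def2-SVP in the gas phase on the trans lactone path, -36.3 kcal/mol, is lower than that on the cis lactone path, -30.0 kcal/mol.

Last item for my own later use is the pair of barriers from the method that made the geometries. The barrier in electronic energy above the separated molecules at B3LYP-D3(BJ)/def2-SVP in the gas phase on the cis lactone path, 19.7 kcal/mol, and that on the trans lactone path, 18.8 kcal/mol, are about the same.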